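`C1N[C@H]1[C@H:6]1C[NH:4]1`

Both molecules carry an aziridine ring in which the hydrogen H6 sits on the ring carbon C6, and C6 is directly joined to the ring nitrogen N4. In `C1N[C@H]1[C@H:6]1C[NH:4]1` the remaining group on C6 is a second aziridine ring, attached through one of its carbon atoms. In `N#C[C@H]1CN1` that place is taken by a cyano group. Nothing else differs.

What has to happen is the same in both. The C6-H6 bond breaks and the N4-H6 bond forms, as drawn in `C1N[C@H]1[C@H:6]1C[NH:4]1>>C1N[C@H]1[C-:6]1C[NH2+:4]1` for the aziridin-2-yl member. The product is drawn with a negative formal charge on C6 and a positive one on N4. The varied group therefore stands on an atom that gives up a bond, and one bond away from the atom that takes the hydrogen up.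

What would one expect of such a change? The forecaster reasoned that the shape of the hydrogen shift would be alike in the two molecules. It reasoned that the gap between the barriers should then depend on how well the group on C6 can carry the negative charge that would gather there. The forecaster thought that a cyano group would spread this charge onto its own nitrogen. The saturated second ring was thought to offer only a weak pull through the bonds, and its lone pair might even push against the charge. The forecaster expected the cyano member to have the lower barrier, and it expected the gap to be wide.

Before any energy, the convention: the level is ωB97M-V/def2-TZVP//B3LYP-D3(BJ)/def2-SVP in the gas phase and the energies are given in electronic energy, unless something else is named; a barrier is counted from the minimum at the reactant end of the path. On the order of the two barriers, the blind forecast that the cyano member would have the lower barrier holds: the barrier in electronic energy above the minimum at the reactant end of the path at ωB97M-V/def2-TZVP//B3LYP-D3(BJ)/def2-SVP in the gas phase for the cyano member, 62.7 kcal/mol, is lower than that for the aziridin-2-yl member, 64.9 kcal/mol.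

How wide is the gap? In the calculation, the barrier in electronic energy above the minimum at the reactant end of the path at ωB97M-V/def2-TZVP//B3LYP-D3(BJ)/def2-SVP in the gas phase of the cyano member lies 2.2 kcal/mol below that of the aziridin-2-yl member. The blind forecast of 14.0 kcal/mol for the gap by which the cyano member would lie below the other, both barriers taken in electronic energy above the minimum at the reactant end of the path at ωB97M-V/def2-TZVP//B3LYP-D3(BJ)/def2-SVP in the gas phase, came out 11.8 kcal/mol too large.

Now to the saddle points themselves, where the two bonds to H6 are in question. For what follows, the bond orders are of Wiberg's kind, in the IAO basis, at B3LYP-D3(BJ)/def2-SVP. Set side by side, the two members are about the same in the N4-H6 distance, the C6-H6 distance, the share of its change in bond order that N4-H6 has made and the share of its change in bond order that C6-H6 has made, all at the transition state. As to the place on the path, the transition state is central in both members.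

Where does the step end? For the two charge-separated products, the reaction energy in electronic energy between the minima at the two ends of the path at ωB97M-V/def2-TZVP//B3LYP-D3(BJ)/def2-SVP in the gas phase for the aziridin-2-yl member, 46.9 kcal/mol, is higher than that for the cyano member, 41.4 kcal/mol.

The geometries have a level of their own, and it gives barriers too. The optimised structures yield a barrier for the aziridin-2-yl member of 65.1 kcal/mol in electronic energy above the minimum at the reactant end of the path at B3LYP-D3(BJ)/def2-SVP in the gas phase. The other molecule comes to a barrier for the cyano member of 61.7 kcal/mol in electronic energy above the minimum at the reactant end of the path at B3LYP-D3(BJ)/def2-SVP in the gas phase.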